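Question: which bonds have to be made and broken to carry the open chain on the left of `C/[N:4]=[C:8](\C)[CH-:6][N+:3]#[C:7]c1ccccc1>>C[n:4]1[c:8](C)[cH:6][n:3][c:7]1-c1ccccc1` into the ring on the right, and where does this step stand among the others of its class?

C7-N4 is the one bond to be made, and none is broken outright. As drawn, from left to right, this step is a ring closure of a C-imidoyl nitrile ylide to an imidazole.

The reactant is built on a chain of five atoms, in the order N4, C8, C6, N3, C7, and it is neutral overall, with a formal negative charge on C6 and a formal positive charge on N3. N4 carries a methyl group and is double-bonded to C8. C8 carries a second methyl group and is singly bonded to C6. C6 carries one hydrogen and is singly bonded to N3. N3 is triple-bonded to C7, which carries a phenyl group. N4 and C7 are the two ends of the chain.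

The product is a neutral five-membered ring, and C7-N4 closes it. With that ring drawn in alternating bonds, C6-C8 rises to a double bond. C8-N4 drops to a single bond. The triple bond C7-N3 is drawn as a double bond in the ring. Neither formal charge remains on the product side. N4 now has single bonds to its methyl group, C8 and C7, and C7 stands between the two ring nitrogens.

Only the level of the energy changes: the geometries are those of B3LYP-D3(BJ)/def2-SVP; the energies are electronic, in the gas phase; by reaction energy is meant the difference between the reactant and the product, each at its lowest located minimum. This step's reaction energy reads -64.8 kcal/mol at M06-2X/def2-TZVP and -66.1 kcal/mol at ωB97M-V/def2-TZVP: the reaction energy shifts by -1.3 kcal/mol. In this class, with 43 steps counted, the shift has its median at -1.8 kcal/mol; -2.5 kcal/mol to -1.3 kcal/mol holds eight of ten; this step is among those counted and lies at the upper end of that span. For a further step in this class, the class's rule gives its reaction energy at ωB97M-V/def2-TZVP as the one at M06-2X/def2-TZVP less 1.8 kcal/mol, with a margin of 0.7 kcal/mol, as far as that span reaches from the median; the margin tells how well the one level can stand in for the other in this class, not how accurate either is. For this step the rule yields -64.8 kcal/mol less 1.8 kcal/mol, that is -66.6 kcal/mol, against -66.1 kcal/mol at ωB97M-V/def2-TZVP; the difference, 0.5 kcal/mol, is inside the margin.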